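What could the forecaster see, and what was kept from it? It saw two drawn molecules, the product, the bonds that change, and the names of the method and the medium. It saw no energy, no length and no bond order. The reaction as drawn is `COC[N:8]=[N+:3]=[N-:5].CC[C:9](C)=[CH2:2]>>CC[C@:9]1(C)[N:5]=[N:3][N:8](COC)[CH2:2]1`. To fix the names, partner A is `COC[N:8]=[N+:3]=[N-:5]`, which bears N3, N5 and N8, and partner B is `[CH2:2]=[C:9](C)CC`, which bears C2 and C9. From the drawing alone one reads that N8-C2 forms and N5-C9 forms, that N8 carries the methoxymethyl group, that C2 is a methylene end, and that C9 carries a methyl and an ethyl group. The product holds a ring of five atoms, made of three nitrogens and two carbons.

What did the forecaster make of this? The forecaster reasoned that the three-nitrogen unit is drawn linear and would have to bend before either new bond could close. It expected this bending to make the climb a demanding one. The forecaster thought that the two alkyl groups on C9 would raise the donor level of the alkene and so take something off the barrier. It also expected the substitution at C9 and the methoxymethyl group on N8 to add something back. On the geometry, the forecaster argued that the bond to the open methylene end should be the shorter of the two, and that the bond to the fully substituted carbon should lag. As for the place of the saddle point, the forecaster judged that a ring closure releasing energy over a demanding climb should have a transition state that is central.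

What has to be known to test this? The geometry comes before anything else. At the saddle point the reacting atoms form a ring of five atoms, and the optimised structure has an N8-C2 distance of 2.16 Å at the transition state. On that distance, the forecast of 2.15 Å for N8-C2 is 0.01 Å shorter than the calculated value and counts as a hit. The second contact needs its own number, and the same structure has an N5-C9 distance of 2.16 Å. The forecast of 2.30 Å for N5-C9 is 0.14 Å longer than the calculated value and counts as a hit. Set side by side, N8-C2 at the transition state, 2.16 Å, and N5-C9, 2.16 Å, are about the same. For scale, the ring once closed shows an N8-C2 distance of 1.46 Å at the product end of the path and an N5-C9 distance of 1.50 Å.

What does it cost to reach that shape? Before any energy can be read, its convention must be fixed: what follows is electronic energy at ωB97M-V/def2-TZVP on geometries from B3LYP-D3(BJ)/def2-SVP in the gas phase wherever nothing else is named, with each barrier counted from the complex of the two partners. How is the cost split between the two molecules? Bending the nitrogen chain takes 22.2 kcal/mol of electronic energy to distort partner A into its transition-state shape at B3LYP-D3(BJ)/def2-SVP in the gas phase. The alkene needs 8.2 kcal/mol of electronic energy to distort partner B into its transition-state shape at B3LYP-D3(BJ)/def2-SVP in the gas phase. Against these stands an electronic interaction energy of -15.0 kcal/mol between the two distorted partners at the transition state at B3LYP-D3(BJ)/def2-SVP in the gas phase. How high is the climb itself? The calculation gives a barrier of 15.3 kcal/mol in electronic energy above the separated molecules at B3LYP-D3(BJ)/def2-SVP in the gas phase. Next to it stands a barrier of 24.8 kcal/mol in electronic energy above the complex of the two partners at ωB97M-V/def2-TZVP//B3LYP-D3(BJ)/def2-SVP in the gas phase. Regarding this height, the blind forecast of 20.5 kcal/mol for the barrier in electronic energy above the complex of the two partners at ωB97M-V/def2-TZVP//B3LYP-D3(BJ)/def2-SVP in the gas phase lies 4.3 kcal/mol under the calculated value. Beyond the saddle point the path ends with a reaction energy of -27.3 kcal/mol in electronic energy between the minima at the two ends of the path at ωB97M-V/def2-TZVP//B3LYP-D3(BJ)/def2-SVP in the gas phase.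

How far have the bonds come at the top? A length alone does not answer that question, and a measure has to be named: by bond order is meant the Wiberg bond order in the IAO basis, by charge the IAO charge, at B3LYP-D3(BJ)/def2-SVP. For the two new contacts, the bond order of N8-C2 at the transition state, 0.33, and that of N5-C9, 0.33, are about the same. The bonds that give way are found as C2-C9 with a bond order of 1.53 at the transition state, N8-N3 with a bond order of 1.41 and N3-N5 with a bond order of 2.10. Expressed as progress, the two forming bonds have made 34% of their change in bond order on average. Is there any pause on the way? In the computed path, along the path the bonds change in one stage. Where, then, does the saddle point lie between the two ends? Here the blind forecast that the transition state would be central does not hold: the transition state is early.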